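`N#C[C:9]1=[C:3](C#N)[C@@:5]2(c3c(F)c(F)c(F)c(F)c3F)[CH:4]=[CH:1][C@@H:11]1[CH2:6][CH2:8]2`

Look at the bonds that have to be made and broken, C5-C8, C11-C6 and C6-C8 among them, as you go through this reaction: `N#C[C:9]1=[C:3](C#N)[C@@:5]2(c3c(F)c(F)c(F)c(F)c3F)[CH:4]=[CH:1][C@@H:11]1[CH2:6][CH2:8]2>>N#C[c:9]1[c:3](C#N)[c:5](-c2c(F)c(F)c(F)c(F)c2F)[cH:4][cH:1][cH:11]1.[CH2:6]=[CH2:8]`. As drawn, from left to right, this step is a retro-Diels-Alder loss of an alkene from a bicyclooctadiene to an arene.

What is the reactant? You have a bicyclic skeleton with two bridgehead carbons, C5 and C11, joined by three bridges. One bridge is C3 and C9, linked by a double bond, and each of these two atoms carries a cyano group. The second bridge is C4 and C1, also linked by a double bond, with a hydrogen on each atom. The third bridge is C8 and C6, two methylene carbons linked by a single bond. C5 carries a pentafluorophenyl group, and C11 carries a hydrogen. Which atoms are tied to which? C5 is bonded to C3, C4 and C8; C11 is bonded to C9, C1 and C6.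

What has to go? The bonds C5-C8 and C11-C6 break. Now trace C5, C3, C9, C11, C1 and C4: these six atoms already form a six-membered ring in the reactant, and the third bridge spans it. So no bond forms between atoms that were apart. C5-C3, C5-C4, C9-C11 and C11-C1 are drawn single in the reactant, and each gains double-bond character. C3-C9 and C1-C4 are drawn double in the reactant, and each becomes a ring bond of the arene. C6-C8 rises to a double bond.

What do you get? Two molecules: the six-membered ring is now an arene, with the pentafluorophenyl group on C5, the cyano groups on C3 and C9, and hydrogens on C4, C1 and C11, while C6 and C8 leave as ethene.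

The geometries come from B3LYP-D3(BJ)/def2-SVP; the barriers, electronic energies in the gas phase, count from the reactant at its lowest located minimum. The barrier of this step: 29.2 kcal/mol at B3LYP/def2-SVP; 28.6 kcal/mol at B3LYP-D3(BJ)/def2-SVP; the move, -0.6 kcal/mol. That move has a median of -1.1 kcal/mol in its class (112 steps computed alike) and runs from -1.5 kcal/mol to -0.8 kcal/mol in eight of ten: this step lies over the upper end of that span. For a next step of this class computed alike: add the class's median to the barrier at B3LYP/def2-SVP and allow for 0.4 kcal/mol: in eight of ten or more of these steps the sum lay that near the barrier at B3LYP-D3(BJ)/def2-SVP. On this step itself 29.2 kcal/mol with the median added gives 28.1 kcal/mol, 0.5 kcal/mol from the 28.6 kcal/mol at B3LYP-D3(BJ)/def2-SVP: outside that allowance; taken as it is, the barrier at B3LYP/def2-SVP misses that at B3LYP-D3(BJ)/def2-SVP by 0.6 kcal/mol; this step is itself among the 112 steps counted. B3LYP-D3(BJ)/def2-SVP puts this step's barrier too low: on the same geometries ωB97M-V/def2-TZVP gives 36.2 kcal/mol.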